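What lay before the forecaster was the drawn reaction `[CH2:9]=[N+:4]=[N-:6].CS(=O)(=O)[C:5](C)=[CH2:3]>>CS(=O)(=O)[C@:5]1(C)[CH2:9][N:4]=[N:6][CH2:3]1`, the list of bonds that change, the level and the medium. No energy, no distance and no bond order of the calculation was on view.

Which molecule is which? In the naming used below, partner A is `[CH2:9]=[N+:4]=[N-:6]`, which bears N4, N6 and C9, and partner B is `[CH2:3]=[C:5](C)S(C)(=O)=O`, which bears C3 and C5. As drawn, C5 bears a methyl group and a methylsulfonyl group, while C3 is a plain methylene end. C9-C5 forms and N6-C3 forms, so a ring closes, and the product is a ring of five atoms with C5 as a carbon bearing four non-hydrogen neighbours.

How high did the barrier seem from the structures? The forecaster reasoned that the carbon end of the dipole is its nucleophilic site. It thought that the sulfonyl group pulls electron density out of the alkene. The leading interaction was expected to run from the filled frontier orbital of the dipole to the empty one of the alkene, and that should bring the barrier below that of a plain alkene. The forecaster argued that making the carbon-carbon bond at the substituted carbon should cost something extra, because a methyl group and a sulfonyl group already stand there.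

What of the geometry? The forecaster pictured the two substituents on C5 pushing the incoming carbon away. The carbon-carbon contact was therefore expected to stay the longer of the two, while the nitrogen-carbon contact at the free methylene end could be shorter. Both distances should be stretched beyond their final single-bond values. The forecaster reasoned that two sigma bonds are bought at the price of pi bonds only, so that much energy should be released. With long forming bonds as well, the saddle point should come early.

Now the calculation, beginning with the geometry. The reacting atoms form a ring of five atoms at the saddle point, which carries a single imaginary frequency of 421i cm-1. The optimised structure has a C9-C5 distance of 2.23 Å at the transition state. On this carbon-carbon contact, the forecast of 2.35 Å for C9-C5 was 0.12 Å too long, which counts as a hit.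

The other contact is the one from nitrogen to the methylene end. Here the saddle point shows an N6-C3 distance of 2.21 Å. The forecast of 2.25 Å for N6-C3 was 0.04 Å too long, which counts as a hit.

How high is the climb? For all energies, the level is ωB97M-V/def2-TZVP//B3LYP-D3(BJ)/def2-SVP in the gas phase and the energies are given in electronic energy, unless something else is named; a barrier is counted from the complex of the two partners. The frontier orbitals come in at this point: the gap from the HOMO of partner A to the LUMO of partner B at B3LYP-D3(BJ)/def2-SVP, 5.2 eV, is smaller than the gap from the HOMO of partner B to the LUMO of partner A at B3LYP-D3(BJ)/def2-SVP, 6.3 eV. The saddle point stands at a barrier in electronic energy above the complex of the two partners at ωB97M-V/def2-TZVP//B3LYP-D3(BJ)/def2-SVP in the gas phase that comes to 15.3 kcal/mol. As to that height, the blind forecast of 13.0 kcal/mol for the barrier in electronic energy above the complex of the two partners at ωB97M-V/def2-TZVP//B3LYP-D3(BJ)/def2-SVP in the gas phase was 2.3 kcal/mol too low. Beyond the saddle point the path ends with a -34.4 kcal/mol reaction energy in electronic energy between the minima at the two ends of the path at ωB97M-V/def2-TZVP//B3LYP-D3(BJ)/def2-SVP in the gas phase.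

How far have the bonds come at the saddle point? For what comes next, bond orders are Wiberg bond orders in the IAO basis and charges are IAO charges, at B3LYP-D3(BJ)/def2-SVP. In the computed structure, C9-C5 has covered 36% of the way to its product bond order at the transition state, and N6-C3 has covered 34% of the way to its product bond order. Regarding the position of the saddle point along the path, the blind forecast that the transition state would be early holds: this is an early transition state.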